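`C[N+:7](=[CH2:8])[CH2-:3].C[CH:5]=[CH2:2]>>C[N:7]1[CH2:8][CH2:2][C@H:5](C)[CH2:3]1`

`C/[N+:7]([CH2-:3])=[CH:8]\C.C[CH:5]=[CH2:2]>>C[N:7]1[CH2:3][C@H:5](C)[CH2:2][C@@H:8]1C`

The pair shown is made of two reactions of a single class: each time, from left to right as drawn, a 1,3-dipolar cycloaddition of an azomethine ylide to an alkene.

One group separates the two reactions: C8 bears a hydrogen in the hydrogen member and a methyl group in the methyl member. The left-hand side of each reaction holds two molecules, an azomethine ylide with the atom chain C3, N7, C8 and an alkene with the double bond C2-C5. The right-hand side holds one molecule, a saturated five-membered ring running N7, C8, C2, C5, C3. This ring has two bonds that the left-hand side lacks, C8-C2 and C3-C5. The double bonds are gone: C8-N7 and C2-C5 each drop to a single bond. The changed group sits directly on C8, an atom whose bonds change, on both sides: on the left at the doubly bonded end of the ylide, on the right at the ring carbon joined to N7 and C2.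

Either member's reaction energy is a difference between the separate, relaxed molecules of the two sides: right-hand side less left-hand side; neither the kind of energy nor the medium changes: each number is an electronic reaction energy in the gas phase; structures are not part of the comparison: reactants and products are those optimised at B3LYP-D3(BJ)/def2-SVP for both levels; which member has the lower, that is the more negative, reaction energy is said only for differences above 1.0 kcal/mol.

At B3LYP-D3(BJ)/def2-SVP, -69.1 kcal/mol is computed as the reaction energy of the hydrogen member, -72.1 kcal/mol as that of the methyl member: the methyl member is lower in reaction energy by 3.0 kcal/mol.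

At ωB97M-V/def2-TZVP the reaction energy of the hydrogen member is -73.4 kcal/mol and that of the methyl member -77.8 kcal/mol: a difference of 4.4 kcal/mol, and the methyl member lies lower.

On paper, the methyl member's reaction forwards and the hydrogen member's backwards add up to an exchange, whose energy is the methyl member's reaction energy less the hydrogen member's.

On going from B3LYP-D3(BJ)/def2-SVP to ωB97M-V/def2-TZVP the reaction energy of the hydrogen member shifts by -4.3 kcal/mol, the one of the methyl member by -5.7 kcal/mol; the difference was -3.0 kcal/mol and becomes -4.4 kcal/mol: a change of 1.4 kcal/mol.

For this class the count runs over 603 pairs, which draw on 487 reactions: 0.8 kcal/mol is the median size of a difference's change, 6.5 kcal/mol that of a reaction energy's shift; in eight pairs out of ten the change is 1.4 kcal/mol or less; a lower member is named at B3LYP-D3(BJ)/def2-SVP in 488 pairs; at ωB97M-V/def2-TZVP that member stays lower in 442, gives way in 2, and the call is too close in 44; this pair is one of the pairs counted for the class.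

On a further pair from this class, the difference at B3LYP-D3(BJ)/def2-SVP serves as the estimate at ωB97M-V/def2-TZVP, to within 1.4 kcal/mol eight times out of ten; in 442 of the 488 ranked pairs the lower member stays the same; for a single reaction energy the median shift is 6.5 kcal/mol: at least twice a difference's 0.8 kcal/mol; whether either level is right in itself, these counts do not say.

For this pair the rule is off by 1.4 kcal/mol, a miss within the 1.4 kcal/mol that covers eight pairs in ten; at B3LYP-D3(BJ)/def2-SVP as at ωB97M-V/def2-TZVP, the lower reaction energy belongs to the methyl member.

How often such an estimate holds was counted on some computed cases of the class; for further cases it may hold less often.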